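`c1ccc([CH:9]=[N+:6]=[N-:4])cc1.C1CC[C:8](=[S:1])CC1`

A phenyl ring and one hydrogen sit on C9, the carbon end of the diazo group, and C8, the carbon of the thiocarbonyl group, is a member of a six-membered carbon ring: `c1ccc([CH:9]=[N+:6]=[N-:4])cc1.C1CC[C:8](=[S:1])CC1>>c1ccc([C@@H:9]2[N:6]=[N:4][C:8]3(CCCCC3)[S:1]2)cc1`.

The step drawn here, read from left to right, is a 1,3-dipolar cycloaddition of a diazo compound to a thiocarbonyl group.

The molecule on the left is phenyldiazomethane, whose reacting part is the open chain of C9, N6 and N4, drawn with two double bonds in a row. N6 carries a formal positive charge and N4 a formal negative one. Its partner is cyclohexanethione, with the sulfur S1 doubly bonded to C8. C8 bears no hydrogen, and a ring methylene group stands on each side of it.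

The right side of the drawing holds one molecule, a thiadiazoline whose five-membered ring runs through C9, N6, N4, C8 and S1. Two bonds are new there. C9-S1 forms between the diazo carbon and the sulfur, and N4-C8 forms between the end nitrogen and the thiocarbonyl carbon. C9-N6 drops to a single bond, and S1-C8 drops to a single bond. Both formal charges are gone on this side. C8 is now a spiro centre, shared by the new ring and the six-membered carbon ring. C9 now holds four different groups, and the product is drawn with one definite configuration there.

A single level serves throughout, B3LYP-D3(BJ)/def2-SVP in the gas phase, for geometries and harmonic frequencies too; the two reaction energies told here are taken between the separate, relaxed molecules of the two sides, as the product side's energy less the reactant side's; in this class two molecules become one; each species counts as an ideal gas at 1 atm, 298.15 K. In electronic energy the reaction energy is -27.6 kcal/mol, in free energy -11.0 kcal/mol: this step's correction comes to +16.6 kcal/mol. +14.2 kcal/mol is the entropy term by itself: two freely moving molecules have become one, which trades translation and rotation for vibration; zero-point energy and thermal enthalpy make up the other +2.4 kcal/mol of the correction. Leaving the class aside and counting all 22,021 computed steps in which two molecules become one, none larger than 28 non-hydrogen atoms, the corrections have their median at +18.1 kcal/mol; +16.1 kcal/mol to +19.7 kcal/mol holds four in five; for a step whose class is not counted, that gives: electronic reaction energy plus 18.1 kcal/mol, margin 2.0 kcal/mol. That margin comes from the classes counted, most of them cycloadditions, and does not hold for every class: many steps that join two molecules add only about 15 kcal/mol. Among 71 counted steps of this class the median correction is +17.6 kcal/mol; +16.5 kcal/mol to +18.5 kcal/mol holds four in five; this step's own correction lies inside that range. Knowing the class sharpens the estimate: add 17.6 kcal/mol to the electronic reaction energy of a further step to reach the one in free energy, margin 1.1 kcal/mol, as far as that range reaches from the median; it is the correction's spread that the margin measures: how accurate the reaction energy is at this level is another matter. For this step the coarser estimate is -9.5 kcal/mol, the computed value -11.0 kcal/mol: 1.5 kcal/mol away, inside the coarser rule's margin of 2.0 kcal/mol. Worked with the class's median, -27.6 kcal/mol plus 17.6 kcal/mol comes to -10.0 kcal/mol, 1.0 kcal/mol from the computed -11.0 kcal/mol, inside the class's margin of 1.1 kcal/mol; here the class's rule comes nearer.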